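`CC(C)c1ccccc1[C:4]1=[CH:1][C:2](=[O:8])[C:3](=[O:5])[O:9]1`

The bonds to name are O9-C3 and C3-C2, and they stand in this reaction: `CC(C)c1ccccc1[C:4]1=[CH:1][C:2](=[O:8])[C:3](=[O:5])[O:9]1>>CC(C)c1ccccc1[C:4]([CH:1]=[C:2]=[O:8])=[O:9].[C-:3]#[O+:5]`. As drawn, from left to right, this step is a loss of carbon monoxide from a furan-2,3-dione to an alpha-oxoketene.

What have you got on the left? You have a five-membered ring, read round as C4, C1, C2, C3 and O9, and O9 is the one ring atom that is oxygen. C4 and C1 share the carbon-carbon double bond of the ring. C2 carries O8 as a carbonyl oxygen, C3 carries O5 as a carbonyl oxygen, and these two carbonyl carbons are neighbours, joined by C3-C2. O9 links C3 to C4.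

What sits on the reacting atoms? C4 bears a phenyl ring, and that phenyl ring has an isopropyl group on the carbon next to the one bound to C4. C1 bears one hydrogen. C2 and C3 bear nothing beyond their ring neighbours and their carbonyl oxygens.

Now, what has to change to get from the left side to the right? O9-C3 breaks, and C3-C2 breaks. Those are the two bonds that break, and no bond forms between atoms that were apart on the left. O9 is then bound to C4 alone, and O9-C4 rises to a double bond. C1-C4 drops to a single bond. C2-C1 rises to a double bond. C3-O5 rises to a triple bond, and C3 and O5 leave as carbon monoxide. C2-O8 is drawn as a double bond on both sides.

And what is on the right? You get an open chain. C4 is now a carbonyl carbon, holding O9, the substituted phenyl ring and C1. C1 still has its hydrogen, and C2 with O8 closes the chain as a ketene unit. So one molecule on the left gives two on the right, and the phenyl ring with its isopropyl group is on C4 on both sides.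

At B3LYP-D3(BJ)/def2-SVP in the gas phase: electronic energies, counted from the minimum at the reactant end of the path; a bond's progress is the share made of its change in Wiberg bond order between the path's two ends. This step's barrier is 27.7 kcal/mol and its reaction energy +17.6 kcal/mol. The saddle point in numbers: O9-C3 2.06 Å (bond order 0.26) and C3-C2 2.08 Å (bond order 0.36). The 158 steps of its class, computed alike, have a median of 69% for how far the two breaking bonds have come at the saddle point, and eight of ten lie between 65% and 74%; here it is 67% on the mean: this step lies inside that span. Cut in two at their median reaction energy, +18.8 kcal/mol, these steps part so: the less uphill half has its saddle points at a median of 67%, the other half at 72%: in this class the bonds have come less far at the saddle points of the less uphill steps; this step is of the less uphill half. Beside two other classes computed alike, from the most downhill on, each with its median reaction energy and the median of how far the bonds have come at its saddle points: a 1,3-dipolar cycloaddition of a sulfine (a thiocarbonyl oxide) to an alkyne, 405 steps: -57.5 kcal/mol, 30%; a Claisen-type [3,3]-sigmatropic rearrangement of an allyl vinyl or allyl aryl ether, sulfide or amine, 2,117 steps: -16.3 kcal/mol, 44%; this step's class, 158 steps: +18.8 kcal/mol, 69%. Of every 100 steps of this step's class 78 have the bond in O9-C3's place further along at the saddle point, 0 the one in C3-C2's place, and in 22 the two are level or no call can be made; in this step O9-C3 is the further along. Eight of ten or more of the steps of this step's class keep within 5 points of its median; allow for as much on a next step of the class; less far the less uphill that next step is. At the more reliable ωB97M-V/def2-TZVP the median reaction energy for the 1,3-dipolar cycloaddition of a sulfine to an alkyne would be about -50 kcal/mol in place of -57.5 kcal/mol.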